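`CCC(=O)[C@H:2]1[CH2:6][C:3](C(F)(F)F)=[N:9]1>>CCC(=O)/[CH:2]=[N:9]/[C:3](C(F)(F)F)=[CH2:6]`

`CC(=O)O[C@H:2]1[CH2:6][C:3](C(F)(F)F)=[N:9]1>>CC(=O)O/[CH:2]=[N:9]/[C:3](C(F)(F)F)=[CH2:6]`

Taken from left to right as drawn, the one reaction is a four-electron ring opening of a 1-azetine and so is the other.

The propanoyl member and the acetoxy member share one core: on the left-hand side stands a four-membered ring of one nitrogen and three carbons, bearing a trifluoromethyl group. In that ring, C2 is bonded to C6 and N9, C6 is a methylene carbon bonded to C3, and C3, which carries the trifluoromethyl group, is joined to N9 by a double bond. On the right-hand side of each reaction stands an open chain with no ring, in which N9 links C2 and C3. The C6-C2 bond is gone. N9-C2 rises to a double bond, C6-C3 rises to a double bond, and C3-N9 drops to a single bond. The one group that is changed stands on C2: in the propanoyl member it is a propanoyl group, bonded to C2 through its carbonyl carbon, and in the acetoxy member an acetoxy group, bonded to C2 through its single-bonded oxygen. C2 is an atom whose bonds change. The group sits directly on it on the left-hand side, and on the right-hand side it is again on C2, now the end of the chain at the new double bond to N9.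

At neither level is a structure relaxed again: reactants and products stand as optimised at B3LYP-D3(BJ)/def2-SVP; what is compared throughout is the electronic reaction energy in the gas phase; right-hand side less left-hand side, taken between the reactant and the product, each at its lowest located minimum: that is either member's reaction energy; a difference of 1.0 kcal/mol or less is too close to call; above that, the lower reaction energy is the more negative or less positive one.

The propanoyl member's reaction energy at B3LYP-D3(BJ)/def2-SVP amounts to -10.0 kcal/mol, the acetoxy member's to -13.3 kcal/mol: a difference of 3.3 kcal/mol, and the acetoxy member lies lower.

At ωB97M-V/def2-TZVP the propanoyl member shows a reaction energy of -4.0 kcal/mol, the acetoxy member one of -8.9 kcal/mol, so that the acetoxy member lies 4.9 kcal/mol lower.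

The difference, the acetoxy member's reaction energy less the propanoyl member's, is itself a reaction energy: that of a formal exchange, the acetoxy member's reaction run forwards and the propanoyl member's run backwards.

Putting ωB97M-V/def2-TZVP in place of B3LYP-D3(BJ)/def2-SVP shifts the propanoyl member's reaction energy by +6.0 kcal/mol and the acetoxy member's by +4.4 kcal/mol; the difference reads -3.3 kcal/mol at B3LYP-D3(BJ)/def2-SVP and -4.9 kcal/mol at ωB97M-V/def2-TZVP and so changes by 1.6 kcal/mol.

In this class, where 399 pairs of 336 reactions are counted, this change of level shifts a reaction energy by 5.2 kcal/mol and the difference within a pair by 0.8 kcal/mol, median sizes; in eight pairs out of ten the difference changes by at most 1.6 kcal/mol; a lower member is named at B3LYP-D3(BJ)/def2-SVP in 308 pairs; at ωB97M-V/def2-TZVP that member stays lower in 261, gives way in none, and the call is too close in 47; that count includes this pair.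

Given a further pair from this class, carry the difference at B3LYP-D3(BJ)/def2-SVP over unchanged; eight times out of ten the difference at ωB97M-V/def2-TZVP lies within 1.6 kcal/mol of that; the lower member stays the lower in 261 of 308 pairs that can be ranked; one reaction energy alone shifts by 5.2 kcal/mol in the median, at least double the 0.8 kcal/mol of a difference; agreement between the two settings is counted; the accuracy of either level is a separate matter.

This pair's own difference changes by 1.6 kcal/mol between the two settings, within the rule's 1.6 kcal/mol; the ranking is the same both times: the acetoxy member lies lower at B3LYP-D3(BJ)/def2-SVP and at ωB97M-V/def2-TZVP.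

How often such an estimate holds was counted on some computed cases of the class; for further cases it may hold less often.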